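Bonds to make and break in `FC(F)(F)c1ccc([S@@:2]([CH2:6][CH3:5])=[O:3])cc1>>[CH2:5]=[CH2:6].FC(F)(F)c1ccc([S:2][OH:3])cc1`: H5-O3 forms, H5-C5 breaks, C6-S2 breaks. As drawn, from left to right, this step is a sulfoxide syn elimination.

Left side, one molecule, `[CH3:5][CH2:6][S@@:2](=[O:3])c1ccc(C(F)(F)F)cc1`: an ethyl sulfoxide whose sulfur S2 carries three groups, namely the ethyl chain through C6, oxygen O3 by a drawn double bond, and a benzene ring with a trifluoromethyl group para to the sulfur. S2 is drawn as a stereocentre. In the ethyl chain, C6 is the methylene end bonded to S2, and C5 is the methyl end with three hydrogens, H5 being one of them. O3 has no hydrogen on this side.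

Right side, two molecules. `[CH2:5]=[CH2:6]` is ethene, made of C5 and C6 alone, each of them a methylene end; C5-C6 rises to a double bond. `[OH:3][S:2]c1ccc(C(F)(F)F)cc1` is the sulfenic acid: S2 is bonded to the ring and, by a single bond, to O3, and O3 carries the former H5. H5 passes from C5 to O3. S2 has two bonded neighbours as drawn here and carries no stereo mark.

Reaction energies are differences between the separate, relaxed molecules of the two sides; all energies are electronic energies in the gas phase; both levels are run on one set of geometries, from B3LYP-D3(BJ)/def2-SVP. This step's reaction energy is 13.6 kcal/mol at B3LYP-D3(BJ)/def2-SVP and 20.0 kcal/mol at ωB97M-V/def2-TZVP, a shift of +6.4 kcal/mol. For this class (87 counted steps), shifts run from +4.6 kcal/mol to +7.3 kcal/mol in eight cases of ten, with a median of +6.2 kcal/mol; among those counted, this step lies inside that span. For a further step of this class, add 6.2 kcal/mol to its reaction energy at B3LYP-D3(BJ)/def2-SVP to estimate the one at ωB97M-V/def2-TZVP, give or take 1.6 kcal/mol, as far as that span reaches from the median; the margin is on the shift between the two levels alone, not on how accurate either level is. On this step: 13.6 kcal/mol plus 6.2 kcal/mol gives 19.8 kcal/mol, against 20.0 kcal/mol at ωB97M-V/def2-TZVP, 0.2 kcal/mol away, inside the margin.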